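Take this reaction, `FC=[C:8]=[O:6].CC(C)[C:3](C)=[C:4]=O>>CC(C)[C@@:3]1(C)/[C:8](=C/F)[O:6][C:4]1=O`, and begin with what sits on the reacting atoms. Both molecules are ketenes. In the fluorine-bearing one, C8 is the central carbon: it holds O6 by a double bond, and its other double bond runs to a carbon with one fluorine and one hydrogen. In the other molecule, C4 is the central carbon, with a double bond to an unlabelled oxygen and a double bond to C3. What sits on C3? A methyl group and an isopropyl group, and no hydrogen. So C3 carries two alkyl groups, while the carbon next to C8 carries the fluorine.

What must change to reach the product, `CC(C)[C@:3]1(C)[C:4](=O)[O:6]/[C:8]1=C\F`? Read it off the drawing. C3 is now joined to C8, so C3-C8 forms. C4 is now joined to O6, so C4-O6 forms. Those are the two new bonds, and they close a four-membered ring made of C3, C8, O6 and C4, a lactone ring. And the old double bonds? C3-C4 drops to a single bond, and C8-O6 drops to a single bond. Every atom of both molecules stands in the one product. C4 keeps its unlabelled oxygen as a ring carbonyl group. C8 keeps its double bond to the carbon with the fluorine, and that double bond now stands outside the ring. C3 ends up as a ring carbon with four single bonds, to C4, C8, the methyl group and the isopropyl group, and the product is drawn with a defined configuration there.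

Each number in a solvent rests on single points at the gas-phase geometries, in electronic energy at B3LYP-D3(BJ)/def2-SVP, and is set against the gas phase; the barrier is counted from the complex of the two partners; up to 0.5 kcal/mol counts as about the same. The calculation gives this step a barrier of 12.2 kcal/mol in the gas phase. In acetonitrile the conductor-like model lowers the barrier by 8.4 kcal/mol and SMD lowers it by 8.4 kcal/mol. In toluene the conductor-like model lowers the barrier by 4.4 kcal/mol and SMD lowers it by 3.9 kcal/mol. Of the two solvents in the conductor-like model, acetonitrile gives the lower barrier, by 4.0 kcal/mol. Charges are IAO charges. The labelled atoms are C3, C4, C8 and O6, the four ring atoms of the product as drawn; at them C3-C8 and C4-O6 form, and C3-C4 and C8-O6 drop to single bonds. At the transition state the labelled atoms bear 0.14 e more charge, signs aside, than at the reactant end of the path. Take 100 steps computed alike whose labelled atoms bear over 0.10 e more charge, signs aside, at the transition state: acetonitrile in the conductor-like model lowers the barrier in 71 of them, leaves it about the same in 20 and raises it in 9; this step is among the 71 with the lower barrier; in SMD acetonitrile lowers this step's barrier.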